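Take the drawing as it stands and ask what sits at each reacting atom: `C[N-:4][N+:3]#[C:7]c1ccc([N+](=O)[O-])cc1.Br[C:2]#[CH:8]>>C[n:4]1[n:3][c:7](-c2ccc([N+](=O)[O-])cc2)[cH:8][c:2]1Br`. As drawn, from left to right, this step is a 1,3-dipolar cycloaddition of a nitrile imine to an alkyne.

Begin on the left side, with `C[N-:4][N+:3]#[C:7]c1ccc([N+](=O)[O-])cc1`. What does N4 carry? A methyl group and a formal negative charge. Its neighbour N3 carries the formal positive charge and is joined to C7 by a triple bond. And C7? It bears a phenyl ring with a nitro group at the ring position opposite. The partner is `Br[C:2]#[CH:8]`, an alkyne with two different ends: C2 carries bromine and C8 carries hydrogen.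

Which bonds are new on the product side? Two bonds form. C7-C8 joins the aryl-bearing carbon of the first molecule to the hydrogen-bearing end of the alkyne, and N4-C2 joins the methyl-bearing nitrogen to the bromine-bearing end. The product, `C[n:4]1[n:3][c:7](-c2ccc([N+](=O)[O-])cc2)[cH:8][c:2]1Br`, is a pyrazole, with a five-membered ring made of N4, N3, C7, C8 and C2.

What is gone? Both triple bonds are gone: the pair N3 and C7 and the pair C8 and C2 each stand in the product joined by a ring bond. The formal charges on N3 and N4 are gone as well.

Where do the groups end up? Bromine and methyl sit on adjacent ring atoms, and the hydrogen on C8 stands on the ring atom between the bromine-bearing carbon and the aryl-bearing carbon.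

The comparison is of electronic energies in the gas phase; both levels are run on one set of geometries, from B3LYP-D3(BJ)/def2-SVP; each reaction energy is taken between the separate, relaxed molecules of the two sides. At B3LYP-D3(BJ)/def2-SVP this step's reaction energy is -118.2 kcal/mol; at B3LYP-D3(BJ)/def2-TZVP it is -110.5 kcal/mol: a shift of +7.7 kcal/mol. Within the class, over 384 counted steps, the median shift is +8.7 kcal/mol, with eight of ten between +7.9 kcal/mol and +10.2 kcal/mol; among those counted, this step lies under that span. For a further step in this class, the class's rule gives that step's reaction energy at B3LYP-D3(BJ)/def2-TZVP as the one at B3LYP-D3(BJ)/def2-SVP plus 8.7 kcal/mol, usually to within 1.5 kcal/mol (how far that span reaches from its median); that margin is on the change of level alone. On this step: -118.2 kcal/mol plus 8.7 kcal/mol gives -109.5 kcal/mol; the value computed at B3LYP-D3(BJ)/def2-TZVP is -110.5 kcal/mol; the difference, 1.0 kcal/mol, is inside the margin; a step beyond the span's end nearer the median can still lie inside the margin, which is the span's longer side.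

How often such an estimate holds was counted on some computed cases of the class; for further cases it may hold less often.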